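`COC(=O)[N:3]=[N+:4]=[N-:9].C[C:7](CO)=[CH2:2]`

The ring of reacting atoms, five of them at the saddle point, runs N3, N4, N9, C7, C2 in the step `COC(=O)[N:3]=[N+:4]=[N-:9].C[C:7](CO)=[CH2:2]>>COC(=O)[N:3]1[N:4]=[N:9][C@@:7](C)(CO)[CH2:2]1`. The step drawn here, read from left to right, is a 1,3-dipolar cycloaddition of an azide to an alkene. On the left, N3 carries the methoxycarbonyl group and N9 is the terminal nitrogen of the azide, while C2 is the methylene end of the alkene and C7 bears the methyl and hydroxymethyl groups. Two bonds form, N3-C2 and N9-C7. N3-N4 drops to a single bond, and C2-C7 drops to a single bond.

The saddle point and the minima on both sides were optimised at B3LYP-D3(BJ)/def2-SVP in the gas phase, and every other level discussed here is a single point on those geometries. How high is the barrier to closing this ring, and what reaction energy belongs to the step? How far does each number differ from one level to another?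

Unless something else is named, an energy here is an electronic energy at B3LYP-D3(BJ)/def2-SVP in the gas phase and a barrier is counted from the separated molecules. For the step as drawn, the calculation finds a barrier that comes to 15.3 kcal/mol in electronic energy above the separated molecules at B3LYP-D3(BJ)/def2-SVP in the gas phase. Between `COC(=O)N=[N+]=[N-]` with `C=C(C)CO` on one side and `COC(=O)N1C[C@](C)(CO)N=N1` on the other, it arrives at a -32.9 kcal/mol reaction energy in electronic energy between the separate, relaxed molecules of the two sides at B3LYP-D3(BJ)/def2-SVP in the gas phase.

What does B3LYP/6-31G(d) give on the same geometries? On those geometries the step has a barrier that comes to 20.1 kcal/mol in electronic energy above the separated molecules at B3LYP/6-31G(d)//B3LYP-D3(BJ)/def2-SVP in the gas phase. For the two sides of the step, the computed value is a -28.0 kcal/mol reaction energy in electronic energy between the separate, relaxed molecules of the two sides at B3LYP/6-31G(d)//B3LYP-D3(BJ)/def2-SVP in the gas phase. From B3LYP-D3(BJ)/def2-SVP to B3LYP/6-31G(d)//B3LYP-D3(BJ)/def2-SVP the barrier, counted from the separated molecules, rises by 4.8 kcal/mol; both barriers are in electronic energy in the gas phase.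

Next in line is M06-2X/6-31G(d), with the same basis set as the level just taken. Its result on those geometries is a barrier that comes to 19.8 kcal/mol in electronic energy above the separated molecules at M06-2X/6-31G(d)//B3LYP-D3(BJ)/def2-SVP in the gas phase. The two sides of the step are separated by a -40.0 kcal/mol reaction energy in electronic energy between the separate, relaxed molecules of the two sides at M06-2X/6-31G(d)//B3LYP-D3(BJ)/def2-SVP in the gas phase. From B3LYP-D3(BJ)/def2-SVP to M06-2X/6-31G(d)//B3LYP-D3(BJ)/def2-SVP the barrier, counted from the separated molecules, rises by 4.5 kcal/mol; both barriers are in electronic energy in the gas phase.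

The third of the other levels is PBE0-D3(BJ)/def2-SVP. Here the step has a barrier that comes to 15.8 kcal/mol in electronic energy above the separated molecules at PBE0-D3(BJ)/def2-SVP//B3LYP-D3(BJ)/def2-SVP in the gas phase. Its two sides are separated by a -40.5 kcal/mol reaction energy in electronic energy between the separate, relaxed molecules of the two sides at PBE0-D3(BJ)/def2-SVP//B3LYP-D3(BJ)/def2-SVP in the gas phase. From B3LYP-D3(BJ)/def2-SVP to PBE0-D3(BJ)/def2-SVP//B3LYP-D3(BJ)/def2-SVP the barrier, counted from the separated molecules, moves by 0.5 kcal/mol: the two values count as about the same; both barriers are in electronic energy in the gas phase.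

The remaining level is ωB97X-D/def2-TZVP, with a basis set of its own. The calculation here comes out with a barrier that comes to 24.1 kcal/mol in electronic energy above the separated molecules at ωB97X-D/def2-TZVP//B3LYP-D3(BJ)/def2-SVP in the gas phase. For the ring product and the separate starting molecules, the step carries a -32.2 kcal/mol reaction energy in electronic energy between the separate, relaxed molecules of the two sides at ωB97X-D/def2-TZVP//B3LYP-D3(BJ)/def2-SVP in the gas phase. From B3LYP-D3(BJ)/def2-SVP to ωB97X-D/def2-TZVP//B3LYP-D3(BJ)/def2-SVP the barrier, counted from the separated molecules, rises by 8.8 kcal/mol; both barriers are in electronic energy in the gas phase.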